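`Br[C@H:2]1[CH:3]=[CH:8][O:4]1>>Br/[CH:2]=[CH:3]/[CH:8]=[O:4]` and `C[Si](C)(C)[C@H:2]1[CH:3]=[CH:8][O:4]1>>C[Si](C)(C)/[CH:2]=[CH:3]/[CH:8]=[O:4]`.

The two reactions drawn here belong to one class: read from left to right, each is a four-electron ring opening of a 2H-oxete.

The single change between the two structures lies on C2: the bromo member carries a bromine atom there, and the trimethylsilyl member carries a trimethylsilyl group, bound through silicon. Each reactant is a four-membered ring of C2, C3, C8 and O4, with a double bond between C3 and C8 and one hydrogen on each ring carbon. C2 is a saturated stereocentre, bonded to O4, C3, hydrogen and the varied group. In both reactions O4-C2 breaks and no new bond forms. O4-C8 rises to a double bond, C3-C2 rises to a double bond, and C8-C3 drops to a single bond. The varied group therefore stands directly on an atom that loses a bond. Each product is an open-chain aldehyde with C8 as the aldehyde carbon and the varied group on C2, trans to C8 across the C3-C2 double bond.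

At 1.0 kcal/mol or less a gap counts as too close to call; both members' barriers are counted from the reactant at its lowest located minimum; each structure is the one optimised in the gas phase, and the solvent model is laid on it by a single point; the kind of energy and the level stay the same throughout: electronic energy, at B3LYP-D3(BJ)/def2-SVP.

In the gas phase one finds a barrier of 19.3 kcal/mol for the bromo member and of 25.4 kcal/mol for the trimethylsilyl member; between the two lies a gap of 6.1 kcal/mol, the bromo member being the lower.

The barriers in a conductor-like polarizable continuum model of toluene are 19.3 kcal/mol for the bromo member and 24.7 kcal/mol for the trimethylsilyl member: the two lie 5.4 kcal/mol apart, and the bromo member has the lower barrier.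

The barriers move by 0.0 kcal/mol for the bromo member and by -0.7 kcal/mol for the trimethylsilyl member between the gas phase and the conductor-like model of toluene; taken as the trimethylsilyl member's barrier less the bromo member's, the gap is +6.1 kcal/mol in the gas phase and +5.4 kcal/mol in the conductor-like model of toluene, a move of 0.7 kcal/mol.

Across 368 counted pairs of 264 reactions in this class, the same change of medium moves a barrier by 1.0 kcal/mol in the median and a pair's gap by 0.2 kcal/mol, sizes without sign; eight of ten gaps move by 0.5 kcal/mol or less; among the 296 pairs with a called gap in the gas phase the order is the same in the conductor-like model of toluene for 289, the other way round for none and too close to call for 7; this pair is among those counted.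

As for a further pair of this class, take the gap in the gas phase as the estimate of the gap in the conductor-like model of toluene, usually to within 0.5 kcal/mol; the barriers themselves move at least twice as far: 1.0 kcal/mol in the median against 0.2 kcal/mol; these numbers are on the change of medium alone, not on how true the continuum model is.

The gap of this pair moves by 0.7 kcal/mol, which lies beyond the 0.5 kcal/mol of eight in ten; the order of the two holds, with the bromo member the lower in the gas phase as in the conductor-like model of toluene.

How often such an estimate holds was counted on some computed cases of the class; for further cases it may hold less often.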